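Which bonds have to be made and broken? In `[CH2:4]=[O+:2][O-:6].CCO[C:8](C)=[CH2:9]>>CCO[C@:8]1(C)[CH2:4][O:2][O:6][CH2:9]1`, C4-C8 forms and O6-C9 forms. C4-O2 drops to a single bond, and C8-C9 drops to a single bond. The drawn product `CCOC1(C)COOC1` holds a five-membered ring, with the ethoxy group and the methyl group on one carbon. As drawn, from left to right, this step is a 1,3-dipolar cycloaddition of a carbonyl oxide to an alkene. The saddle point under study has the exo shape.

There is one saddle point, so how high is it? Which kind of energy is meant, and counted from where? A sceptic asks for the terms before accepting any height, and here barriers are counted from the separated molecules; unless something else is named they are given in electronic energy, in the gas phase, at ωB97M-V/def2-TZVP//B3LYP-D3(BJ)/def2-SVP. On those terms the saddle point stands at a 3.2 kcal/mol barrier in electronic energy above the separated molecules at ωB97M-V/def2-TZVP//B3LYP-D3(BJ)/def2-SVP in the gas phase.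

Is that bare number the whole story? What happens once zero-point motion enters the count? With zero-point energy included, the saddle point has a 4.9 kcal/mol barrier in electronic energy with zero-point energy above the separated molecules at ωB97M-V/def2-TZVP//B3LYP-D3(BJ)/def2-SVP in the gas phase. Enthalpy is the next kind to check, and the same saddle point carries a 4.1 kcal/mol barrier in enthalpy above the separated molecules at ωB97M-V/def2-TZVP//B3LYP-D3(BJ)/def2-SVP in the gas phase. What remains once the count becomes a free energy? Here the calculation reports a 17.1 kcal/mol barrier in free energy (harmonic, 1 atm) above the separated molecules at ωB97M-V/def2-TZVP//B3LYP-D3(BJ)/def2-SVP in the gas phase. How much hangs on the treatment of the low modes? Handled after Grimme, they lead to a 17.5 kcal/mol barrier in free energy (low modes after Grimme, 1 atm) above the separated molecules at ωB97M-V/def2-TZVP//B3LYP-D3(BJ)/def2-SVP in the gas phase.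

What does a free energy mean before its reference is named? The standard state of a free energy for dissolved species is the fixed concentration at which every species is counted, in place of a fixed pressure. With that reference, the harmonic treatment yields a 15.2 kcal/mol barrier in free energy (harmonic, 1 M) above the separated molecules at ωB97M-V/def2-TZVP//B3LYP-D3(BJ)/def2-SVP in the gas phase. The low-mode treatment yields a 15.6 kcal/mol barrier in free energy (low modes after Grimme, 1 M) above the separated molecules at ωB97M-V/def2-TZVP//B3LYP-D3(BJ)/def2-SVP in the gas phase.

A further doubt concerns the starting point itself. Must the count begin at the separated molecules? The two partners also form a complex, a minimum of its own at the reactant end of the path. Counted from it, the saddle point has a 10.1 kcal/mol barrier in electronic energy above the complex of the two partners at ωB97M-V/def2-TZVP//B3LYP-D3(BJ)/def2-SVP in the gas phase. The same start carries a 12.6 kcal/mol barrier in free energy (harmonic, 1 atm) above the complex of the two partners at ωB97M-V/def2-TZVP//B3LYP-D3(BJ)/def2-SVP in the gas phase. How far apart do the two starting points lie? Counted from the complex of the two partners the barrier in electronic energy at B3LYP-D3(BJ)/def2-SVP in the gas phase is 9.5 kcal/mol higher than counted from the separated molecules. One caution: in a basis of this size each partner borrows the other's basis functions once the two are close, which lowers the complex and the transition state by a few kcal/mol against the separated molecules (basis-set superposition).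

Where does the step lead? The path has a -56.2 kcal/mol reaction energy in electronic energy between the minima at the two ends of the path at ωB97M-V/def2-TZVP//B3LYP-D3(BJ)/def2-SVP in the gas phase. It also has a -50.0 kcal/mol reaction energy in electronic energy between the minima at the two ends of the path at B3LYP-D3(BJ)/def2-SVP in the gas phase. Endo and exo go by the alkene's methyl group here, and not by its ether group.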